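What has to be made in `CS/[CH:1]=[CH:2]/[CH:5]=[CH2:7].COC(=O)C[CH:3]=[O:9]>>COC(=O)C[C@@H:3]1[C@H:1](SC)[CH:2]=[CH:5][CH2:7][O:9]1`? Two new bonds, C1-C3 and C7-O9. C3 and O9 are the carbon and oxygen of the aldehyde, C1 carries the sulfur, and C7 is the methylene end of the chain. C3-O9 drops to a single bond, C1-C2 and C5-C7 each drop to a single bond, and C2-C5 rises to a double bond. As drawn, from left to right, this step is a hetero-Diels-Alder reaction of a diene with a heterodienophile.

Which structures does any energy here belong to? The saddle point and the minima on both sides were optimised at B3LYP-D3(BJ)/def2-SVP in gas phase, and each other level here is a single point on those geometries. At the saddle point the reacting atoms form a ring of six atoms, and the transition state is endo. How high is the barrier, and how much of that figure depends on the level that delivers it?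

What follows is electronic energy at B3LYP-D3(BJ)/def2-SVP in the gas phase, with each barrier counted from the separated molecules, wherever nothing else is named. The starting figure is an 18.3 kcal/mol barrier at B3LYP-D3(BJ)/def2-SVP in the gas phase, in electronic energy, above the separated molecules. What comes of changing the basis set? One single point yields a 17.8 kcal/mol barrier at B3LYP-D3(BJ)/6-31G(d)//B3LYP-D3(BJ)/def2-SVP in the gas phase, in electronic energy, above the separated molecules. The next brings a 23.3 kcal/mol barrier at B3LYP-D3(BJ)/def2-TZVP//B3LYP-D3(BJ)/def2-SVP in the gas phase, in electronic energy, above the separated molecules. What remains once the dispersion term is taken out? That single point gives a 28.8 kcal/mol barrier at B3LYP/def2-SVP//B3LYP-D3(BJ)/def2-SVP in the gas phase, in electronic energy, above the separated molecules. The remaining level delivers a 23.0 kcal/mol barrier at M06-2X/6-311+G(d,p)//B3LYP-D3(BJ)/def2-SVP in the gas phase, in electronic energy, above the separated molecules.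

What about the far end of the path, the product against the separated reactants? The starting figure there is a -30.3 kcal/mol reaction energy at B3LYP-D3(BJ)/def2-SVP in the gas phase, in electronic energy, between the separate, relaxed molecules of the two sides. The two other basis sets give a -30.0 kcal/mol reaction energy at B3LYP-D3(BJ)/6-31G(d)//B3LYP-D3(BJ)/def2-SVP in the gas phase, in electronic energy, between the separate, relaxed molecules of the two sides and a -21.4 kcal/mol reaction energy at B3LYP-D3(BJ)/def2-TZVP//B3LYP-D3(BJ)/def2-SVP in the gas phase, in electronic energy, between the separate, relaxed molecules of the two sides. With the dispersion term taken out, the calculation finds a -19.9 kcal/mol reaction energy at B3LYP/def2-SVP//B3LYP-D3(BJ)/def2-SVP in the gas phase, in electronic energy, between the separate, relaxed molecules of the two sides. The remaining level delivers a -32.3 kcal/mol reaction energy at M06-2X/6-311+G(d,p)//B3LYP-D3(BJ)/def2-SVP in the gas phase, in electronic energy, between the separate, relaxed molecules of the two sides.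

What separates each barrier from the starting figure? Take the basis sets in turn. From B3LYP-D3(BJ)/def2-SVP to B3LYP-D3(BJ)/6-31G(d)//B3LYP-D3(BJ)/def2-SVP the barrier, counted from the separated molecules, moves by 0.5 kcal/mol: the two values count as about the same; both barriers are in electronic energy in the gas phase. Next, from B3LYP-D3(BJ)/def2-SVP to B3LYP-D3(BJ)/def2-TZVP//B3LYP-D3(BJ)/def2-SVP the barrier, counted from the separated molecules, rises by 5.0 kcal/mol; both barriers are in electronic energy in the gas phase. One question concerns the term taken out above. At B3LYP-D3(BJ)/def2-SVP, in electronic energy, the D3(BJ) dispersion term lowers the barrier, counted from the separated molecules, by 10.5 kcal/mol. Finally, from B3LYP-D3(BJ)/def2-SVP to M06-2X/6-311+G(d,p)//B3LYP-D3(BJ)/def2-SVP the barrier, counted from the separated molecules, rises by 4.7 kcal/mol; both barriers are in electronic energy in the gas phase.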